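`N#C/[CH:1]=[CH:4]/[CH:9]=[CH2:5].O=[N+]([O-])[CH:6]=[CH2:3]>>N#C[C@@H:1]1[CH:4]=[CH:9][CH2:5][C@H:6]([N+](=O)[O-])[CH2:3]1`

`N#C/[CH:1]=[CH:4]/[CH:9]=[CH2:5].CN(C)C(=O)[CH:6]=[CH2:3]>>CN(C)C(=O)[C@@H:6]1[CH2:5][CH:9]=[CH:4][C@H:1](C#N)[CH2:3]1`

The two reactions drawn here belong to one class: read from left to right, each is a Diels-Alder reaction.

The diene is the same in the nitro member and the dimethylcarbamoyl member: an open chain of four carbons, C1, C4, C9 and C5, with double bonds C4-C1 and C5-C9 and a cyano group on C1. C5 is an unsubstituted methylene end. The dienophile in each member is an alkene with the double bond C6-C3, in which C3 is a methylene end and C6 bears one group. The bond changes are shared as well. Two bonds form, C5-C6 and C1-C3, and no bond breaks. C4-C1, C5-C9 and C6-C3 each drop to a single bond, and C9-C4 rises to a double bond. The one group that is changed sits on C6, an end of the new bond C5-C6. In the nitro member, C6 carries a nitro group, attached through its nitrogen. In the dimethylcarbamoyl member, C6 carries a dimethylcarbamoyl group, attached through its carbonyl carbon, with two methyl groups on the amide nitrogen. Each product is a cyclohexene: a ring of six carbons with the double bond C9-C4, the cyano group on C1 and the changed group on C6. C3 stands between C1 and C6 in the ring, and both of these carbons are drawn as stereocentres.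

The kind of energy and the level stay the same throughout: electronic energy, at B3LYP-D3(BJ)/def2-SVP; the zero of both barriers is the separated molecules; no lower barrier is named where the two lie within 1.0 kcal/mol; each structure is the one optimised in the gas phase, with the solvent model added by a single-point calculation.

In the gas phase, the nitro member has a barrier of 10.4 kcal/mol and the dimethylcarbamoyl member one of 10.9 kcal/mol; with 0.5 kcal/mol between the two, the barriers are too close to call.

The nitro member's barrier stands at 10.4 kcal/mol and the dimethylcarbamoyl member's at 11.6 kcal/mol in a conductor-like polarizable continuum model of acetonitrile; the gap is 1.2 kcal/mol, and the lower barrier is the nitro member's.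

The barriers move by 0.0 kcal/mol for the nitro member and by +0.7 kcal/mol for the dimethylcarbamoyl member between the gas phase and the conductor-like model of acetonitrile: the gap (the dimethylcarbamoyl member's barrier less the nitro member's) goes from +0.5 kcal/mol to +1.2 kcal/mol and so moves by 0.7 kcal/mol.

Across 3,459 counted pairs of 3,704 reactions in this class, a barrier's move has a median size of 0.8 kcal/mol, a gap's move one of 0.4 kcal/mol, and eight of ten gaps move by no more than 1.0 kcal/mol; where the gap is called in the gas phase, in 2,014 pairs, the order holds in the conductor-like model of acetonitrile in 1,714, turns in 3 and is too close to call in 297; this pair is one of those counted.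

As for a further pair of this class, carry the gap over from the gas phase to the conductor-like model of acetonitrile unchanged and allow 1.0 kcal/mol, which covers eight cases of ten; a barrier by itself moves by 0.8 kcal/mol in the median, at least twice as far as a gap (0.4 kcal/mol); none of these numbers says how accurate the continuum model is.

The gap of this pair moves by 0.7 kcal/mol, which lies within the 1.0 kcal/mol that covers eight cases of ten; too close to call in the gas phase, the pair's order is called in the conductor-like model of acetonitrile: the nitro member has the lower barrier.

How often such an estimate holds was counted on some computed cases of the class; for further cases it may hold less often.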